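`CC[C:3]#[N+:5][N-:1]C.CC[C:9](C)=[CH2:7]`

Two new bonds have to be made in this step, C3-C7 and N1-C9, and you can read them straight off the drawing: `CC[C:3]#[N+:5][N-:1]C.CC[C:9](C)=[CH2:7]>>CC[C:3]1=[N:5][N:1](C)[C@:9](C)(CC)[CH2:7]1`. Which bonds have to be broken? None outright, as drawn. C3-N5 drops from a triple to a double bond, and C7-C9 drops to a single bond. Look at who carries what: C3 holds an ethyl group, N1 holds a methyl group, C7 is the methylene end of the alkene, and C9 bears a methyl and an ethyl group. The step drawn here, read from left to right, is a 1,3-dipolar cycloaddition of a nitrile imine to an alkene. At the saddle point, the reacting atoms form a ring of five atoms.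

Where was that saddle point found? The saddle point and the minima on both sides were optimised at B3LYP-D3(BJ)/def2-SVP, and every other level you meet today is a single point on those structures. So you have two questions to carry along. How high is the barrier at each level, and how far does the number differ from the one at the geometry's own level? You can ask the same of the reaction energy.

Begin with the convention: the level is B3LYP-D3(BJ)/def2-SVP in the gas phase and the energies are given in electronic energy, unless something else is named; a barrier is counted from the separated molecules. The calculation starts you off with a 3.0 kcal/mol barrier at B3LYP-D3(BJ)/def2-SVP in the gas phase, in electronic energy, above the separated molecules. For the whole step, you then have a -65.4 kcal/mol reaction energy at B3LYP-D3(BJ)/def2-SVP in the gas phase, in electronic energy, between the separate, relaxed molecules of the two sides.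

Now change only the basis set. What do you get? The saddle point now stands at a 5.8 kcal/mol barrier at B3LYP-D3(BJ)/def2-TZVP//B3LYP-D3(BJ)/def2-SVP in the gas phase, in electronic energy, above the separated molecules. The step as a whole comes out at a -57.4 kcal/mol reaction energy at B3LYP-D3(BJ)/def2-TZVP//B3LYP-D3(BJ)/def2-SVP in the gas phase, in electronic energy, between the separate, relaxed molecules of the two sides. Set that beside your starting level: going from B3LYP-D3(BJ)/def2-SVP to B3LYP-D3(BJ)/def2-TZVP//B3LYP-D3(BJ)/def2-SVP, in electronic energy in the gas phase, raises the barrier, counted from the separated molecules, by 2.8 kcal/mol.

Next, keep that basis set and take another functional. Here you meet an 8.7 kcal/mol barrier at M06-2X/def2-TZVP//B3LYP-D3(BJ)/def2-SVP in the gas phase, in electronic energy, above the separated molecules. For the step as a whole, the computed value is a -66.2 kcal/mol reaction energy at M06-2X/def2-TZVP//B3LYP-D3(BJ)/def2-SVP in the gas phase, in electronic energy, between the separate, relaxed molecules of the two sides. Against the starting level, going from B3LYP-D3(BJ)/def2-SVP to M06-2X/def2-TZVP//B3LYP-D3(BJ)/def2-SVP, in electronic energy in the gas phase, raises the barrier, counted from the separated molecules, by 5.7 kcal/mol.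

One level remains, with a third functional, on the basis set of the geometry. What does it give? You read off a 5.6 kcal/mol barrier at ωB97X-D/def2-SVP//B3LYP-D3(BJ)/def2-SVP in the gas phase, in electronic energy, above the separated molecules. The whole step stands at a -74.9 kcal/mol reaction energy at ωB97X-D/def2-SVP//B3LYP-D3(BJ)/def2-SVP in the gas phase, in electronic energy, between the separate, relaxed molecules of the two sides. And the shift for this last case: going from B3LYP-D3(BJ)/def2-SVP to ωB97X-D/def2-SVP//B3LYP-D3(BJ)/def2-SVP, in electronic energy in the gas phase, raises the barrier, counted from the separated molecules, by 2.6 kcal/mol.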